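`C[C:5](C)=[S+:3][O-:2].COC(=O)OC[C:9]#[CH:1]`

We begin at the board with the ring of atoms in which the bonds change: five atoms at the transition state, C5, S3 and O2 from `C[C:5](C)=[S+:3][O-:2]`, and C1 and C9 from the alkyne `COC(=O)OC[C:9]#[CH:1]`. Let us read these two molecules slowly. C5 bears two methyl groups and is doubly bonded to S3, and S3 carries O2, with a formal plus on sulfur and a formal minus on oxygen. C5 and O2 are the two end atoms of that chain. In the alkyne, C1 carries a hydrogen, and C9 carries the methylene group that leads to the carbonate.

We can join the ends of the chain to the ends of the triple bond in two ways. One is the substituted carbon at carbon path, `C[C:5](C)=[S+:3][O-:2].COC(=O)OC[C:9]#[CH:1]>>COC(=O)OC[C:9]1=[CH:1][O:2][S:3][C:5]1(C)C`, where C5-C9 and O2-C1 form. The other is the substituted carbon at oxygen path, `C[C:5](C)=[S+:3][O-:2].COC(=O)OC[C:9]#[CH:1]>>COC(=O)OC[C:9]1=[CH:1][C:5](C)(C)[S:3][O:2]1`, where C5-C1 and O2-C9 form. Each product, `COC(=O)OC[C:9]1=[CH:1][O:2][S:3][C:5]1(C)C` or `COC(=O)OC[C:9]1=[CH:1][C:5](C)(C)[S:3][O:2]1`, is a five-membered ring. On both paths C5-S3 drops to a single bond, and the triple bond of the alkyne ends up as a ring double bond.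

So we have two questions on the board. What does each saddle point look like, and how high does each stand above the separated molecules?

We fix our terms for the atoms and bonds: charges are IAO charges and bond orders are Wiberg bond orders in the IAO basis, at B3LYP-D3(BJ)/def2-SVP. Now we take the two saddle points in turn. One shows C5-C9 at 2.34 Å and O2-C1 at 2.02 Å at the transition state of the substituted carbon at carbon path. How far has each new bond come there? O2-C1 and C5-C9 are about equally far along at the transition state of the substituted carbon at carbon path. The other saddle point shows C5-C1 at 2.14 Å and O2-C9 at 2.23 Å at the transition state of the substituted carbon at oxygen path. On the position of the two along their paths, the transition state is early in both paths.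

Now the energies: the level is ωB97M-V/def2-TZVP//B3LYP-D3(BJ)/def2-SVP in the gas phase, the energies are given in electronic energy and a barrier is counted from the separated molecules, unless something else is named. How high are the two paths? From the substituted carbon at carbon path to the substituted carbon at oxygen path the barrier in electronic energy above the separated molecules at ωB97M-V/def2-TZVP//B3LYP-D3(BJ)/def2-SVP in the gas phase goes down by 1.8 kcal/mol, from 22.6 kcal/mol to 20.8 kcal/mol. For the verdict, the substituted carbon at oxygen path is favoured over the substituted carbon at carbon path, of the paths computed. We also have a second pair of barriers to write beside these: the barrier in electronic energy above the separated molecules at B3LYP-D3(BJ)/def2-SVP in the gas phase on the substituted carbon at carbon path, 12.0 kcal/mol, and that on the substituted carbon at oxygen path, 11.1 kcal/mol, are about the same. And the two products? The reaction energy in electronic energy between the separate, relaxed molecules of the two sides at ωB97M-V/def2-TZVP//B3LYP-D3(BJ)/def2-SVP in the gas phase on the substituted carbon at carbon path, -51.1 kcal/mol, and that on the substituted carbon at oxygen path, -50.8 kcal/mol, are about the same.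

Where do the two transition states differ in charge? We start at the atom that both rings share as a carbon end of the chain: the charge on C5 at the transition state of the substituted carbon at carbon path, -0.09 e, and that at the transition state of the substituted carbon at oxygen path, -0.08 e, are about the same. On the alkyne, one path carries -0.13 e on C9 at the transition state of the substituted carbon at carbon path and -0.11 e on C1. The other path carries -0.25 e on C1 at the transition state of the substituted carbon at oxygen path and 0.04 e on C9. Turning to the oxygen end of the chain, the charge on O2 at the transition state of the substituted carbon at carbon path, -0.68 e, is more positive than that at the transition state of the substituted carbon at oxygen path, -0.73 e.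

Does the charge on O2 at the transition state go along with the barrier here?

In this pair the lower barrier in electronic energy above the separated molecules at ωB97M-V/def2-TZVP//B3LYP-D3(BJ)/def2-SVP in the gas phase goes with the more negative charge on O2 at the transition state.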